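`C/[CH:1]=[CH:5]/[CH:2]=[CH2:6].C/[CH:8]=[CH:7]/[N+](=O)[O-]>>C[C@@H:1]1[CH:5]=[CH:2][CH2:6][C@H:8](C)[C@H:7]1[N+](=O)[O-]`

`[CH2:6]=[CH:2][CH:5]=[CH2:1].C/[CH:8]=[CH:7]/[N+](=O)[O-]>>C[C@@H:8]1[CH2:6][CH:2]=[CH:5][CH2:1][C@H:7]1[N+](=O)[O-]`

The two reactions drawn here belong to one class: read from left to right, each is a Diels-Alder reaction.

The single change between the two structures: the methyl member has a methyl group on C1 of the diene, and the hydrogen member has a hydrogen there. That makes the hydrogen member's diene butadiene, with C1 and C6 as its two methylene ends. In both members the diene chain runs C1, C5, C2, C6, with double bonds at C5-C1 and C6-C2. The dienophile is the same molecule in both: a three-carbon chain with a double bond at C8-C7, a methyl group on C8 and a nitro group on C7.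

Two bonds form, C6-C8 and C1-C7, and neither member breaks a bond outright. C5-C1, C6-C2 and C8-C7 each drop to a single bond, and C2-C5 rises to a double bond. The changed group therefore sits directly on an atom that gains a bond.

Each product is a six-membered carbon ring with a double bond at C2-C5, a methyl group on C8 and a nitro group on C7. In the methyl member's product, C1 is a ring stereocentre bearing a methyl group; in the hydrogen member's product, C1 is a ring methylene.

Every barrier below is computed at B3LYP-D3(BJ)/def2-SVP in the gas phase; both kinds of energy are asked on one set of geometries, optimised at B3LYP-D3(BJ)/def2-SVP, with the harmonic frequencies from there; for either member a barrier is the height above the separated molecules; gaps of 1.0 kcal/mol or less are left uncalled; a free energy here means 298.15 K and an ideal gas at 1 atm for every molecule; at the saddle point the two molecules move as one: of two molecules' translation and rotation only one molecule's is left, and the free energy counts that loss where the electronic energy does not.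

In electronic energy the calculation gives 7.9 kcal/mol for the methyl member and 10.9 kcal/mol for the hydrogen member: the two lie 3.0 kcal/mol apart, and the methyl member has the lower barrier.

For the methyl member the barrier in free energy is 24.2 kcal/mol, for the hydrogen member it is 26.2 kcal/mol: the methyl member has the lower one, by 2.0 kcal/mol.

Between electronic energy and free energy the two barriers move by +16.3 kcal/mol (the methyl member) and +15.3 kcal/mol (the hydrogen member); with its sign, as the hydrogen member's barrier less the methyl member's, the gap reads +3.0 kcal/mol and then +2.0 kcal/mol: a move of 1.0 kcal/mol.

Over 3,505 counted pairs, made of 3,749 reactions of this class, by size, the median move is 15.0 kcal/mol for a barrier and 0.3 kcal/mol for a gap, and eight gaps of ten move by 0.7 kcal/mol or less; of the 2,051 pairs whose gap is called in electronic energy, the order is kept in free energy by 1,832, turned round by 1 and too close to call for 218; this pair is one of those counted.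

Turning to a further pair of the class, what the gap is in electronic energy serves as the estimate in free energy, and 0.7 kcal/mol is what eight of ten keep within; a single barrier is another matter: its median move, 15.0 kcal/mol, is at least twice the gap's, 0.3 kcal/mol; these numbers leave aside how near the harmonic treatment comes to the truth.

Here the gap moves by 1.0 kcal/mol and so lies beyond the 0.7 kcal/mol that eight of ten keep; the methyl member has the lower barrier in electronic energy and in free energy alike: the order holds.

How often such an estimate holds was counted on some computed cases of the class; for further cases it may hold less often.

Outside that comparison, on the same geometries, the more reliable ωB97M-V/def2-TZVP gives electronic barriers of 15.7 kcal/mol for the methyl member and 17.6 kcal/mol for the hydrogen member. In free energy, by the same corrections as above, they become 32.0 kcal/mol for the methyl member and 32.9 kcal/mol for the hydrogen member, so there the two barriers are too close to rank.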